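`[Pd+:3](<-[OH:4][B-:5]([c:6]1ccc(cc1)F)(O)O)(<-[P:2](C)(C)C)[c:1]1ccc2c(c1)c(C(=O)OC(C)C)cn2S(=O)(c1ccccc1)=O`

How high is the barrier of the step drawn here, which starts from a cationic palladium centre held by the hydroxyl oxygen O4 of a fluorophenyl boronate?

`[Pd+:3](<-[OH:4][B-:5]([c:6]1ccc(cc1)F)(O)O)(<-[P:2](C)(C)C)[c:1]1ccc2c(c1)c(C(=O)OC(C)C)cn2S(=O)(c1ccccc1)=O>>[Pd:3](<-[P:2](C)(C)C)([c:6]1ccc(cc1)F)(<-[OH:4][B:5](O)O)[c:1]1ccc2n(S(=O)(=O)c3ccccc3)cc(c2c1)C(OC(C)C)=O`

The step is an aryl transfer from boron to palladium (a transmetalation). Pd3 also holds C1 of an indole, whose ring carries an isopropyl ester and whose nitrogen carries a phenylsulfonyl group. Pd3 carries trimethylphosphine through P2. B5 carries the fluorophenyl ring and hydroxyl groups, O4 among them. At the start C6 is bound to B5 and already reaches the fourth site on Pd3. C6 leaves B5 for Pd3. OrbMol v2 (a neural network potential) gave the coordinates and energies.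

The forecaster, seeing only the drawing, took the start for a tight zwitterion: a cationic arylpalladium centre with a single small, strongly donating phosphine, held by the hydroxyl oxygen of an anionic tetrahedral boronate. Because the ipso carbon already leaned onto the open site opposite the phosphine, it judged the costly work of opening a site and forming the bridge as already paid, leaving only the passage of the aryl group across the four-membered ring of palladium, oxygen, boron and carbon. It reasoned that the electron-rich boronate carbon would attack palladium readily, that the para fluorine was too weak to change much, and that the barrier would therefore be modest. For the saddle point it pictured a bridging carbon on a boron still pyramidal but partly flattening, with the carbon-boron bond only somewhat stretched and the palladium contact well advanced, an early saddle on the boron side. It saw the product as a neutral diaryl palladium complex, the indolyl group opposite the oxygen and the fluoroaryl group opposite the phosphine, with neutral boric acid weakly held through that oxygen. Charge neutralisation and a strong new palladium-carbon bond, it argued, outweighed the lost carbon-boron bond and the weakened oxygen donation. It therefore committed to a strongly downhill step.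

Barriers start from the first minimum, as gas-phase electronic energy. The computation returns a climb of 13.2 kcal/mol to the saddle point. The path began from a single starting conformer. The guess of 10.0 kcal/mol for the barrier came out 3.2 kcal/mol too low. Counted from the start, the final form is 1.9 kcal/mol lower. The same profile holds a return barrier of 15.1 kcal/mol. On end minus start the forecaster offered -17.0 kcal/mol, which is 15.1 kcal/mol too low. The potential was trained to match ωB97M-V with def2-TZVPD. The end form holds both aryl groups on Pd3, with the boron fragment attached through O4. Pd3-C6 is 2.16 Å in the transition state, against 2.32 Å before the step and 2.05 Å after the step. On the forming bond at the saddle point the forecaster offered 2.21 Å, which is 0.05 Å too long. C6-B5 goes from 1.66 Å before the step to 2.01 Å at the saddle point. For the breaking bond at the transition state the guess stood at 1.86 Å, 0.15 Å too short. At the transition state the four atoms on Pd3 pair off, C6 across from P2 and O4 across from C1. Before the step Pd3-O4 is 2.12 Å, at the saddle point 2.15 Å. At the saddle point Pd3-P2 is 2.28 Å; it is 2.22 Å before the step and 2.35 Å after the step. The angle C1-Pd3-C6 goes from 103° through 91° at the saddle point to 83°. The total of the angles between the oxygens at B5 goes from 330° before the step to 342° in the transition structure and to 360° after the step. The other steps of the cycle were not calculated.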